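`C[Si](C)(C)/[C:4]([C:5](Cl)=[CH2:3])=[CH:1]/[CH3:8]`

Trust only what the drawing shows. C8 is a methyl carbon, and it hangs on C1. C1 is doubly bonded to C4, which carries the trimethylsilyl group. C4 is joined to C5, which carries the chlorine and a double bond to the methylene end C3. The step as drawn is `C[Si](C)(C)/[C:4]([C:5](Cl)=[CH2:3])=[CH:1]/[CH3:8]>>C[Si](C)(C)/[C:4](=[C:5](\Cl)[CH3:3])[CH:1]=[CH2:8]`. H8 must leave C8 and arrive at C3, so H8-C8 breaks and H8-C3 forms. The drawing also asks more of the chain of five carbons between them: C8-C1 rises to a double bond, C1-C4 drops to a single bond, C4-C5 rises to a double bond, and C5-C3 drops to a single bond.

As drawn, from left to right, this step is a [1,5]-sigmatropic hydrogen shift.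

What should the groups do to this? The forecaster pictured H8 shared in a bent bridge between two carbons. The forecaster judged that the trimethylsilyl group on C4 would not alter the barrier much. The forecaster expected the chlorine on C5 to stabilize the transition state a little and to bring the barrier slightly below that of the unsubstituted parent. The forecaster reasoned that a cyclic transition state should let the breaking and the forming bond advance in step. The transition state should lie centrally with the hydrogen midway between the two carbons. The path should run smoothly in a single stage with no intermediate.

Each of those claims needs checking, one at a time. The level is B3LYP-D3(BJ)/def2-SVP in the gas phase, the energies are given in electronic energy and a barrier is counted from the minimum at the reactant end of the path, unless something else is named. Bond orders are Wiberg bond orders in the IAO basis.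

Where does H8 stand on the climb, between C8 and C3? 26% into the stretch of the path in which the bonds change, the electronic energy at B3LYP-D3(BJ)/def2-SVP in the gas phase stands at 24.0 kcal/mol above the minimum at the reactant end of the path; H8-C3 is 1.77 Å long (bond order 0.13), H8-C8 is 1.14 Å long (0.81).

Where does the transition state lie? 49% of the stretch of the path in which the bonds change lies before the transition state. Judged by bond order instead, the blind forecast that the transition state would be central holds: the two forming and breaking bonds have made 50% of their change in bond order at the transition state, on average: by that measure (under 40% early, over 60% late) it is central; where it lies on the way, in per cent of the stretch, is another measure.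

Do H8-C8 and H8-C3 change together or one after the other? The blind forecast that the two bonds would change together along the path is left without a verdict here.

How high is the saddle that H8 must cross? The calculation gives a barrier of 38.9 kcal/mol above the minimum at the reactant end of the path, in electronic energy at ωB97M-V/def2-TZVP//B3LYP-D3(BJ)/def2-SVP in the gas phase. Beside it stands the path's own figure, a barrier of 34.2 kcal/mol above the minimum at the reactant end of the path, in electronic energy at B3LYP-D3(BJ)/def2-SVP in the gas phase. The blind forecast of 34.0 kcal/mol for the barrier in electronic energy above the minimum at the reactant end of the path at B3LYP-D3(BJ)/def2-SVP in the gas phase proved 0.2 kcal/mol too low, which counts as a hit.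

How many stages does the path have? The blind forecast that the path would run in one stage holds: the path runs in one stage.

Where have H8-C3 and H8-C8 got to on the far side of the saddle? 95% into the stretch of the path in which the bonds change, the electronic energy at B3LYP-D3(BJ)/def2-SVP in the gas phase stands at 15.7 kcal/mol above the minimum at the reactant end of the path; H8-C3 is 1.11 Å long (bond order 0.88), H8-C8 is 2.01 Å long (0.05). The point at 95% of that stretch is not the path's end: its energy stands 15.6 kcal/mol above the minimum at the product end of the path. The computed balance is a reaction energy that comes to 0.1 kcal/mol between the minima at the two ends of the path, in electronic energy at B3LYP-D3(BJ)/def2-SVP in the gas phase.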